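`C/[CH:5]=[CH:6]/[CH:2]=[CH2:7].COC(=O)C[CH:1]=[O:8]`

Six atoms make up the ring of reacting atoms at the saddle point, C1, C5, C6, C2, C7 and O8, and they come from this reaction: `C/[CH:5]=[CH:6]/[CH:2]=[CH2:7].COC(=O)C[CH:1]=[O:8]>>COC(=O)C[C@H:1]1[C@@H:5](C)[CH:6]=[CH:2][CH2:7][O:8]1`. The step drawn here, read from left to right, is a hetero-Diels-Alder reaction of a diene with a heterodienophile.

Four of those atoms belong to the diene, C5, C6, C2 and C7, and two belong to the aldehyde, C1 and O8. C5 carries the methyl group, and C1 carries the arm that ends in the ester group. Reading the two sides of the drawing, C5-C1 forms and C7-O8 forms, and the product has a six-membered ring with one oxygen in it. C1-O8 drops to a single bond, C5-C6 and C2-C7 each drop to a single bond, and C6-C2 rises to a double bond. The transition state is endo.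

Before I plan around a barrier, I want to know how high it is and what the number does from one level to the next. The saddle point and the minima on both sides were optimised at B3LYP-D3(BJ)/def2-SVP, and each of the four other levels is a single point on those geometries. The level is B3LYP-D3(BJ)/def2-SVP in the gas phase, the energies are given in electronic energy and a barrier is counted from the separated molecules, unless something else is named.

What does a change of basis set alone do to this barrier? Set against B3LYP-D3(BJ)/def2-SVP, B3LYP-D3(BJ)/6-31G(d)//B3LYP-D3(BJ)/def2-SVP moves the barrier, counted from the separated molecules, by 0.8 kcal/mol: the two values count as about the same; both barriers are in electronic energy in the gas phase. And a change of functional on the same basis set? Set against B3LYP-D3(BJ)/def2-SVP, PBE0-D3(BJ)/def2-SVP//B3LYP-D3(BJ)/def2-SVP lowers the barrier, counted from the separated molecules, by 1.9 kcal/mol; both barriers are in electronic energy in the gas phase. The third level changes both functional and basis set. Set against B3LYP-D3(BJ)/def2-SVP, PBE0-D3(BJ)/def2-TZVP//B3LYP-D3(BJ)/def2-SVP moves the barrier, counted from the separated molecules, by 0.4 kcal/mol: the two values count as about the same; both barriers are in electronic energy in the gas phase. The fourth level also changes both. Set against B3LYP-D3(BJ)/def2-SVP, ωB97X-D/6-311+G(d,p)//B3LYP-D3(BJ)/def2-SVP raises the barrier, counted from the separated molecules, by 4.9 kcal/mol; both barriers are in electronic energy in the gas phase.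

How high is the barrier itself, then, level by level? On the geometries optimised at B3LYP-D3(BJ)/def2-SVP, the saddle point's and those of the minima on both sides, the barrier in electronic energy above the separated molecules in the gas phase comes to 20.6 kcal/mol at B3LYP-D3(BJ)/def2-SVP, 19.8 kcal/mol at B3LYP-D3(BJ)/6-31G(d), 18.7 kcal/mol at PBE0-D3(BJ)/def2-SVP, 21.0 kcal/mol at PBE0-D3(BJ)/def2-TZVP and 25.5 kcal/mol at ωB97X-D/6-311+G(d,p).

What about the two ends of the step, the reaction energies? The calculation puts the step at a -26.6 kcal/mol reaction energy between the separate, relaxed molecules of the two sides, in electronic energy at B3LYP-D3(BJ)/def2-SVP in the gas phase. Beside it stands a -26.4 kcal/mol reaction energy between the separate, relaxed molecules of the two sides, in electronic energy at B3LYP-D3(BJ)/6-31G(d)//B3LYP-D3(BJ)/def2-SVP in the gas phase. Next comes a -34.7 kcal/mol reaction energy between the separate, relaxed molecules of the two sides, in electronic energy at PBE0-D3(BJ)/def2-SVP//B3LYP-D3(BJ)/def2-SVP in the gas phase. Then comes a -29.1 kcal/mol reaction energy between the separate, relaxed molecules of the two sides, in electronic energy at PBE0-D3(BJ)/def2-TZVP//B3LYP-D3(BJ)/def2-SVP in the gas phase. The closing value is a -26.7 kcal/mol reaction energy between the separate, relaxed molecules of the two sides, in electronic energy at ωB97X-D/6-311+G(d,p)//B3LYP-D3(BJ)/def2-SVP in the gas phase.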